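`Fc1ccc([C+]([CH:8]=[CH2:2])[CH:3]=[CH2:6])cc1>>Fc1ccc(C2=[CH:3][CH2:6][CH2:2][CH+:8]2)cc1`

`COC[C+]([CH:8]=[CH2:2])[CH:3]=[CH2:6]>>COCC1=[CH:3][CH2:6][CH2:2][CH+:8]1`

The two reactions drawn here belong to one class: read from left to right, each is a 4 pi electrocyclic ring closure of a pentadienyl cation.

The 4-fluorophenyl member and the methoxymethyl member share one reacting skeleton: a chain of five carbons, running C6, C3, an unlabelled central carbon, C8 and C2, with the formal positive charge drawn on the central carbon. Two vinyl arms leave that centre, one ending in the methylene carbon C6 and the other in the methylene carbon C2. In both members the two chain ends join: C2-C6 forms as the one new bond, and no bond breaks. C2-C8 drops to a single bond, and C3-C6 drops to a single bond. In the drawn product, a double bond links C3 to the central carbon, and the formal positive charge stands on C8. The group that differs is attached to the central carbon, which is bonded to C3 and C8 and lies two bonds from C2 and from C6. In the 4-fluorophenyl member, this group is a benzene ring bearing fluorine opposite the point of attachment. In the methoxymethyl member, it is a methylene carbon bearing an oxygen that carries a methyl group. Each product is a cyclopentenyl cation, a five-membered carbon ring that carries the group as its one substituent.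

A barrier means, for both members, the height above the reactant at its lowest located minimum; a gap is called only where it is larger than 1.0 kcal/mol; all barriers here come from one level, B3LYP-D3(BJ)/def2-SVP, in the gas phase; each structure is optimised at B3LYP-D3(BJ)/def2-SVP, and the harmonic frequencies are computed on it at the same level; the free energies are for 298.15 K, each molecule taken as an ideal gas at 1 atm.

The 4-fluorophenyl member's barrier stands at 14.9 kcal/mol and the methoxymethyl member's at 8.6 kcal/mol in electronic energy: the two lie 6.3 kcal/mol apart, and the methoxymethyl member has the lower barrier.

In free energy, the 4-fluorophenyl member has a barrier of 14.8 kcal/mol and the methoxymethyl member one of 9.0 kcal/mol; the gap is 5.8 kcal/mol, and the lower barrier is the methoxymethyl member's.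

Going from electronic energy to free energy, the barrier of the 4-fluorophenyl member moves by -0.1 kcal/mol, that of the methoxymethyl member by +0.4 kcal/mol; the gap, the methoxymethyl member's barrier less the 4-fluorophenyl member's, goes from -6.3 kcal/mol to -5.8 kcal/mol: a move of 0.5 kcal/mol.

Taking the counted pairs of the class together, 72 pairs of 38 reactions, the same change of the kind of energy moves a barrier by 0.1 kcal/mol in the median and a pair's gap by 0.2 kcal/mol, sizes without sign; eight of ten gaps move by 0.8 kcal/mol or less; where the gap is called in electronic energy, in 61 pairs, the order holds in free energy in 59, turns in none and is too close to call in 2; this pair is among those counted.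

Turning to a further pair of the class, the gap in electronic energy stands for the gap in free energy, give or take 0.8 kcal/mol in eight cases of ten; the barriers themselves move no further in this class: 0.1 kcal/mol in the median against 0.2 kcal/mol; the 0.8 kcal/mol comes from the spread of the gaps' moves and says nothing of the error of the harmonic treatment.

The gap of this pair moves by 0.5 kcal/mol, which lies within the 0.8 kcal/mol that covers eight cases of ten; the methoxymethyl member has the lower barrier in electronic energy and in free energy alike: the order holds.

How often such an estimate holds was counted on some computed cases of the class; for further cases it may hold less often.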